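Which bonds are made and broken in `COC(=O)C[S:9]C.C1CC1[C:2](=[O:5])[O:8][OH:1]>>COC(=O)C[S@:9](C)=[O:1].C1CC1[C:2]([OH:5])=[O:8]`, and how high is the barrier of this step? As drawn, from left to right, this step is an oxidation of a sulfide or thiophene at sulfur by a peracid.

Two bonds form, S9-O1 and H1-O5, and two break, O1-H1 and O1-O8. Two further bonds change their order: O8-C2 rises to a double bond, and C2-O5 drops to a single bond.

The sulfide `COC(=O)C[S:9]C` has S9 between two carbons: a methyl group on one side and, on the other, a methylene carbon that carries a methyl ester group. S9 has no bond to oxygen in this molecule. The peracid `[O:5]=[C:2]([O:8][OH:1])C1CC1` is built on C2, which bears O5 by a double bond, O8 by a single bond, and a three-membered carbon ring. O8 is joined to O1, and O1 carries H1, so O1 stands between O8 and H1 and loses both of these bonds. Of the six bonds that change, S9-O1 alone joins the two molecules; the other five lie within the peracid. The methyl ester group and the three-membered ring hold none of the bonds that change. Both reactants are neutral as drawn, and so are both products.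

The products are the sulfoxide `COC(=O)C[S@:9](C)=[O:1]`, in which S9 keeps both carbons, now bears O1 by a drawn double bond and has a defined configuration, and the carboxylic acid `[O:8]=[C:2]([OH:5])C1CC1`, in which O8 is the carbonyl oxygen on C2 and O5 bears the former H1.

Electronic energies in the gas phase, barriers from the separated molecules; both levels on geometries from B3LYP-D3(BJ)/def2-SVP. This step's barrier is 2.3 kcal/mol at B3LYP-D3(BJ)/def2-SVP and 4.5 kcal/mol at B3LYP-D3(BJ)/def2-TZVP: it moves by +2.2 kcal/mol. For that change the class's median is +0.6 kcal/mol over 56 steps computed alike; eight of ten lie between -0.8 kcal/mol and +2.1 kcal/mol; this step lies over the upper end of that span. For a next step of this class computed alike: add the class's median to the barrier at B3LYP-D3(BJ)/def2-SVP and allow for 1.5 kcal/mol: so near the sum came to the barrier at B3LYP-D3(BJ)/def2-TZVP in eight of ten or more of these steps. For this step the sum did not come within the allowance: 2.9 kcal/mol, 1.6 kcal/mol from its barrier at B3LYP-D3(BJ)/def2-TZVP.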